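In `CC(C)C[C:5]1=[C:6](C)[CH2:8][CH:4]=[CH:1][CH2:11]1>>CC(C)C[c:5]1[c:6](C)[cH:8][cH:4][cH:1][cH:11]1.[H][H]`, H11-H8 forms. H11-C11 breaks, and C8-H8 breaks. As drawn, from left to right, this step is a loss of dihydrogen from a cyclohexa-1,4-diene to an arene. The reactant `C[C:6]1=[C:5](CC(C)C)[CH2:11][CH:1]=[CH:4][CH2:8]1` is a six-membered carbon ring with two ring double bonds and two substituents. C8 and C11 are its two ring methylene carbons, each drawn with two hydrogens. H8 leaves C8 and H11 leaves C11, and each of these carbons has one hydrogen in the arene ring. C8 has C6 and C4 as ring neighbours, and C11 has C5 and C1. C4 and C1 each bear one hydrogen and share a double bond. C5 and C6 share the other double bond; C5 bears an isobutyl group and C6 a methyl group. The product side holds two molecules: the arene `C[c:6]1[cH:8][cH:4][cH:1][cH:11][c:5]1CC(C)C` and dihydrogen `[H][H]`, the molecule of the new bond. C5-C6 and C4-C1, drawn double in the reactant, and C11-C5, C11-C1, C6-C8 and C8-C4, drawn single there, are bonds of the arene ring on the product side. The energies are electronic, in the gas phase; each reaction energy is taken between the separate, relaxed molecules of the two sides; one set of geometries, optimised at B3LYP-D3(BJ)/def2-SVP, serves both levels. This step's reaction energy reads -1.8 kcal/mol at B3LYP-D3(BJ)/def2-SVP and 0.8 kcal/mol at ωB97M-V/def2-TZVP: the reaction energy shifts by +2.6 kcal/mol; the reaction energy's sign turns between the two levels. For this class (117 counted steps), the shift has a median of +2.7 kcal/mol, eight of ten from +2.3 kcal/mol to +3.5 kcal/mol; this step, one of those counted, lies inside that span. For a further step of this class, add 2.7 kcal/mol to the value at B3LYP-D3(BJ)/def2-SVP, and the result estimates its reaction energy at ωB97M-V/def2-TZVP, with a margin of 0.8 kcal/mol, as far as that span reaches from the median; such a margin covers the move from one level to the other and says nothing of the error left at the second. Applied to this step, the rule turns -1.8 kcal/mol into 0.9 kcal/mol (plus 2.7 kcal/mol), against 0.8 kcal/mol at ωB97M-V/def2-TZVP, a gap of 0.1 kcal/mol, inside the margin.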